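What happens in this step, and how high is its barrier: `c1cc(N(C)C)ccc1/C=C/C(c1ccc(OC(N2CCCCC2)=O)[c:6]c1OC[CH:9]=[CH2:4])=O>>c1(C(=O)/C=C/c2ccc(cc2)N(C)C)ccc(OC(N2CCCCC2)=O)[c:6]2c1OC[C@@H:9]2[CH2:4]`?

Let us begin with the drawn reactant. C6 is the ring carbon that carries the radical. One of its ring neighbours bears the allyloxy group, and the other bears the oxygen of the carbamate group. In that allyl group, C9 is the inner alkene carbon and C4 is the terminal one. The enone and the dimethylamino group stand at the other side of the molecule.

Now the bonds. C9-C6 forms, and C4-C9 becomes single. In the product, C4 is a methylene carbon that carries the radical.

Read left to right, the step is a five-membered ring closure by an aryl radical onto an allyl group.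

From the structures alone, an aryl radical would be very reactive. The forecaster reasoned that the new carbon-carbon bond should be far stronger than the alkene bond lost. It argued that the step should therefore be strongly exothermic. The short tether should add a slight cost. The forecaster concluded that the transition state should be early, with a long forming bond and a small barrier.

Now for the transition state itself. The computed structure shows C9-C6 at 2.37 Å in the transition structure. The guess of 2.30 Å for C9-C6 is 0.07 Å shorter than the calculated value.

The alkene bond appears with C4-C9 at 1.32 Å at the reactant end, C4-C9 at 1.34 Å in the transition state and C4-C9 at 1.49 Å at the product end of the path. The new ring bond appears with C9-C6 at 1.52 Å at the path's product end.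

That brings us to your question about height. Numbers mean gas-phase electronic energy, measured from the starting minimum. Both energies and geometries stem from OrbMol v2, a neural network potential. The computation finds a barrier of 5.2 kcal/mol. The blind guess of 6.0 kcal/mol for the barrier lies 0.8 kcal/mol over the calculated value. The barrier comes from one initial conformer.

For the balance of the whole step, the calculation finds a reaction energy that comes to -33.7 kcal/mol between the minima at either end. The potential mimics ωB97M-V/def2-TZVPD.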